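`N[C:5]1=[C:8](O)C[C:2](=O)[NH:1]1`

Two sigma bonds carry this step: C2-C8 forms and N1-C2 breaks. The reactant `N[C:5]1=[C:8](O)C[C:2](=O)[NH:1]1` is a five-membered ring in which N1 links the carbonyl carbon C2 to C5, and C5 is doubly bonded to C8, the carbon that bears the hydroxyl group. A methylene group joins C8 to C2 on the other side of the ring. When C2 leaves N1 and attaches itself to C8, the methylene carbon, C8 and C2 make up a three-membered ring, a cyclopropanone with the hydroxyl group still on C8. As drawn, N1-C5 rises to a double bond and C8-C5 drops to a single bond, so that C5, with its amino group and the imine nitrogen N1, now hangs outside the small ring in the product `[H]/[N:1]=[C:5](\N)[C:8]1(O)C[C:2]1=O`. At the saddle point the reacting atoms N1, C2, C8 and C5 form a ring of four atoms: the acyl carbon passes from one end of the N1-C5-C8 chain to the other. How high is the barrier of such a shift, and how does the product stand against the reactant? An energy needs its convention, and unless something else is named, an energy here is an electronic energy at B3LYP-D3(BJ)/def2-SVP in the gas phase, and a barrier is counted from the minimum at the reactant end of the path. The saddle point and the minima on both sides were optimised at that level, and every other level enters as a single point on those structures. The climb comes out as a barrier of 62.9 kcal/mol in electronic energy above the minimum at the reactant end of the path at B3LYP-D3(BJ)/def2-SVP in the gas phase. For the energy between the two ends, the calculation finds a reaction energy of 41.9 kcal/mol in electronic energy between the minima at the two ends of the path at B3LYP-D3(BJ)/def2-SVP in the gas phase. What remains when the dispersion term is left away? The result is a barrier of 62.9 kcal/mol in electronic energy above the minimum at the reactant end of the path at B3LYP/def2-SVP//B3LYP-D3(BJ)/def2-SVP in the gas phase. Put as a shift, at B3LYP-D3(BJ)/def2-SVP, in electronic energy, the D3(BJ) dispersion term moves the barrier, counted from the minimum at the reactant end of the path, by 0.0 kcal/mol, which counts as about the same. The corresponding value for the whole step is a reaction energy of 41.8 kcal/mol in electronic energy between the minima at the two ends of the path at B3LYP/def2-SVP//B3LYP-D3(BJ)/def2-SVP in the gas phase. How does the number move at the third level, which differs in both parts of its name? Here the single points yield a barrier of 63.5 kcal/mol in electronic energy above the minimum at the reactant end of the path at ωB97M-V/def2-TZVP//B3LYP-D3(BJ)/def2-SVP in the gas phase. Alongside it stands a reaction energy of 40.5 kcal/mol in electronic energy between the minima at the two ends of the path at ωB97M-V/def2-TZVP//B3LYP-D3(BJ)/def2-SVP in the gas phase. Against the geometry's own level, in electronic energy in the gas phase, the change from B3LYP-D3(BJ)/def2-SVP to ωB97M-V/def2-TZVP//B3LYP-D3(BJ)/def2-SVP moves the barrier, counted from the minimum at the reactant end of the path, by 0.7 kcal/mol, which counts as about the same.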